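Two bonds have to be made in `CS(=O)(=O)[C:3]([CH:6]=[CH2:8])=[CH2:9].O=C1NC(=O)[CH:7]=[CH:4]1>>CS(=O)(=O)[C:3]1=[CH:6][CH2:8][C@H:4]2C(=O)NC(=O)[C@H:7]2[CH2:9]1`: C8-C4 and C9-C7. Nothing has to break outright; the other changes in the skeleton are changes of bond order. C8-C6 drops to a single bond, C3-C9 drops to a single bond and C4-C7 drops to a single bond, while C6-C3 rises to a double bond. As drawn, from left to right, this step is a Diels-Alder reaction.

Now the structures. In the first molecule C3 carries the methylsulfonyl group and is bonded to both C6 and C9. In the second, C4 and C7 belong to a five-membered ring with two carbonyl groups and a nitrogen. The new ring of the product holds six atoms, C3, C6, C8, C4, C7 and C9, and the methylsulfonyl group remains on C3.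

What has to be known before any barrier can be read? To begin with, where the geometries come from. The saddle point and the minima on both sides were optimised at B3LYP-D3(BJ)/def2-SVP in gas phase, and every other level here is a single point on those geometries. At the saddle point the reacting atoms form a ring of six atoms, and its shape is exo. Two questions stay open. How high is the barrier at the geometry's own level? And how far does that number differ at other levels, with the structures held fixed?

What follows is electronic energy at B3LYP-D3(BJ)/def2-SVP in the gas phase wherever nothing else is named, with each barrier counted from the separated molecules. On that footing the calculation finds a 6.1 kcal/mol barrier above the separated molecules, in electronic energy at B3LYP-D3(BJ)/def2-SVP in the gas phase. What if only the basis set is changed? The same saddle point then has a 9.4 kcal/mol barrier above the separated molecules, in electronic energy at B3LYP-D3(BJ)/def2-TZVP//B3LYP-D3(BJ)/def2-SVP in the gas phase. Next comes B3LYP/6-31G(d), a level with its own basis set and its own name for the method. Here the saddle point has a 15.7 kcal/mol barrier above the separated molecules, in electronic energy at B3LYP/6-31G(d)//B3LYP-D3(BJ)/def2-SVP in the gas phase. And with another functional and another basis set at once? The answer is a 12.1 kcal/mol barrier above the separated molecules, in electronic energy at ωB97X-D/6-311+G(d,p)//B3LYP-D3(BJ)/def2-SVP in the gas phase.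

What of the two ends of the step, taken at the same levels and in the same order? The calculation starts from a reaction energy between the separate, relaxed molecules of the two sides, in electronic energy at B3LYP-D3(BJ)/def2-SVP in the gas phase that comes to -54.2 kcal/mol. Then comes a reaction energy between the separate, relaxed molecules of the two sides, in electronic energy at B3LYP-D3(BJ)/def2-TZVP//B3LYP-D3(BJ)/def2-SVP in the gas phase that comes to -46.3 kcal/mol. Next stands a reaction energy between the separate, relaxed molecules of the two sides, in electronic energy at B3LYP/6-31G(d)//B3LYP-D3(BJ)/def2-SVP in the gas phase that comes to -44.2 kcal/mol. Last comes a reaction energy between the separate, relaxed molecules of the two sides, in electronic energy at ωB97X-D/6-311+G(d,p)//B3LYP-D3(BJ)/def2-SVP in the gas phase that comes to -56.6 kcal/mol.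

One thing remains to be asked of the barrier: how large is each gap from the geometry's own level, taken in the same order? Going from B3LYP-D3(BJ)/def2-SVP to B3LYP-D3(BJ)/def2-TZVP//B3LYP-D3(BJ)/def2-SVP, in electronic energy in the gas phase, raises the barrier, counted from the separated molecules, by 3.3 kcal/mol. Then, going from B3LYP-D3(BJ)/def2-SVP to B3LYP/6-31G(d)//B3LYP-D3(BJ)/def2-SVP, in electronic energy in the gas phase, raises the barrier, counted from the separated molecules, by 9.6 kcal/mol. Finally, going from B3LYP-D3(BJ)/def2-SVP to ωB97X-D/6-311+G(d,p)//B3LYP-D3(BJ)/def2-SVP, in electronic energy in the gas phase, raises the barrier, counted from the separated molecules, by 6.0 kcal/mol.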